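The forecaster could see the drawn structures, the bonds that change, the level and the medium, and it could see no number of the calculation. The reaction as drawn is `c1(C[N:4](Cc2c(F)cccc2Cl)CCC[CH2:5][Br:2])nnc(-c2ccco2)o1>>Clc1c(C[N+:4]2(Cc3nnc(-c4ccco4)o3)[CH2:5]CCC2)c(ccc1)F.[Br-:2]`. In kind, the step is a displacement of bromide by an amine of the same chain, which closes a ring. In the reactant N4 is a neutral tertiary amine nitrogen that carries a benzyl group with fluorine and chlorine on its ring, a methylene joined to the oxadiazole ring, and the chain that ends in C5 and Br2. N4-C5 forms and C5-Br2 breaks. In the product N4 bears a formal positive charge, and bromide stands apart as an anion. The product holds a five-membered ring.

The forecaster reasoned that only the mutual attraction of the growing charges and the polarisability of the large molecule would stabilise them. It reasoned that this would raise the barrier and make the transition state late. The forecaster judged bromide a good leaving group and C5 unhindered. It thought the tether would allow a nearly collinear approach of the nitrogen lone pair. The forecaster thought the nitrogen a weakened nucleophile. It reasoned that the halogenated benzyl group and the methylene next to the oxadiazole ring would withdraw density. The rings were expected to offer the departing bromide some electrostatic stabilisation, and that should trim the barrier slightly. The forecaster concluded that a late transition state would show C5-Br2 strongly stretched. It expected N4-C5 to be advanced and clearly longer than the finished bond.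

The source of both geometries and energies is OrbMol v2, a neural network potential. The scale is gas-phase free energy (low modes after Grimme, 298 K, 1 atm), from the path's first minimum, unless said otherwise. The closure of the ring carries a 28.5 kcal/mol barrier. The blind guess of 26.0 kcal/mol for the barrier turned out 2.5 kcal/mol too low. For the step as a whole the calculation finds a reaction energy of 7.7 kcal/mol, between the two end minima, with the products still together as an ion pair. The path was traced from one initial conformer.

The geometry comes next, beginning with the forming bond, which shows N4-C5 of length 2.00 Å in the transition state. The forecast of 2.05 Å for N4-C5 came out 0.05 Å too long. The finished ring has N4-C5 at 1.54 Å at the product end. GFN2-xTB yielded the Wiberg bond orders. On that measure the molecule shows an N4-C5 bond order of 0.36 in the transition structure and a C5-Br2 bond order of 0.51. The carbon-bromine bond of the open chain measures a C5-Br2 distance of 1.95 Å at the start of the path. The same bond shows a C5-Br2 length of 2.57 Å at the transition state. The forecast of 2.55 Å for C5-Br2 was 0.02 Å too short. The potential approximates ωB97M-V with def2-TZVPD. The uphill reaction energy belongs to the gas phase. A polar solvent stabilises the ammonium and bromide ions, and there such a ring closure runs downhill.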